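The one bond to be made in `C[N+:6]([C-:4](C1OCCO1)[CH:5]=[CH2:8])=[CH2:1]>>C[N:6]1[C:4](C2OCCO2)=[CH:5][CH2:8][CH2:1]1` is C1-C8, and the two double bonds to be given up are N6-C1 and C5-C8. As drawn, from left to right, this step is a 1,5-electrocyclisation of a C-vinyl azomethine ylide.

The reactant `[CH2:8]=[CH:5][C-:4](C1OCCO1)[N+:6](=[CH2:1])C` is neutral overall and carries two formal charges, plus on N6 and minus on C4, and these two atoms are bonded to each other. N6 bears a methyl group and the methylene end C1, which is joined to it by the double bond. C4 bears the vinyl group, made up of C5 and C8, and a dioxolane ring attached through the carbon between its two oxygens. C1 and C8 are the two ends of a chain of five atoms, running C1, N6, C4, C5, C8. The product `C[N:6]1[CH2:1][CH2:8][CH:5]=[C:4]1C1OCCO1` carries no formal charges and contains a five-membered ring of those same atoms. C1-C8 closes that ring. N6-C1 drops to a single bond, C5-C8 drops to a single bond, and C4-C5 rises to a double bond inside the ring. C4, the ring carbon bonded to N6, carries the dioxolane ring and is one end of that double bond. C1 and C8 are both ring methylene carbons.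

Electronic energies in the gas phase are used throughout; by reaction energy is meant the difference between the reactant and the product, each at its lowest located minimum; the two levels differ in how the energy is computed, not in the structures: the geometries are those of B3LYP-D3(BJ)/def2-SVP. From B3LYP-D3(BJ)/def2-SVP to B3LYP-D3(BJ)/def2-TZVP this step's reaction energy goes from -39.8 kcal/mol to -37.3 kcal/mol: a shift of +2.5 kcal/mol. Over 124 counted steps of this class, the median shift is +2.9 kcal/mol, with eight of ten between +2.3 kcal/mol and +3.9 kcal/mol; among those counted, this step lies inside that span. For a further step of this class, add 2.9 kcal/mol to the value at B3LYP-D3(BJ)/def2-SVP, and the result estimates that step's reaction energy at B3LYP-D3(BJ)/def2-TZVP, allowing 1.0 kcal/mol, that span's farthest reach from its median; what the margin covers is the shift's spread among the counted steps, not the error of either level. Worked on this step, -39.8 kcal/mol plus 2.9 kcal/mol makes -36.9 kcal/mol; at B3LYP-D3(BJ)/def2-TZVP the calculation gives -37.3 kcal/mol; the difference, 0.4 kcal/mol, is inside the margin. B3LYP-D3(BJ)/def2-TZVP puts this step's reaction energy too high: on the same geometries ωB97M-V/def2-TZVP gives -47.6 kcal/mol.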